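`O=c1o[cH:8][cH:4][cH:2][c:6]1C(F)(F)F.FC(F)[C:1]#[CH:9]>>O=C1O[C@H:8]2[CH:4]=[CH:2][C@:6]1(C(F)(F)F)[C:1](C(F)F)=[CH:9]2`

`O=c1o[cH:8][cH:4][cH:2][c:6]1Cl.FC(F)[C:1]#[CH:9]>>O=C1O[C@H:8]2[CH:4]=[CH:2][C@:6]1(Cl)[C:1](C(F)F)=[CH:9]2`

As drawn, from left to right, either reaction is a Diels-Alder reaction of a 2-pyrone with an alkyne.

The trifluoromethyl member and the chloro member share one alkyne: a terminal triple bond C1-C9, with a difluoromethyl group on C1 and a hydrogen atom on C9. They also share the skeleton of the other reactant, a six-membered pyrone ring that runs from the ring oxygen through C8, C4, C2 and C6 to a carbonyl carbon, which closes the ring back to the oxygen. In both reactions two bonds form, C6-C1 and C8-C9, and no bond breaks. C1-C9 drops to a double bond, C6-C2 drops to a single bond, C4-C8 drops to a single bond, and C2-C4 rises to a double bond. The one group that is changed stands on C6: the trifluoromethyl member carries a trifluoromethyl group there, the chloro member a chlorine atom. C6 is itself a reacting atom, one of the two pyrone carbons that gain a new bond, and the group is attached directly to it. The carbonyl carbon is the other ring neighbour of C6, beside C2. Each product is a bridged bicyclic lactone. Its bridgeheads, C6 and C8, are joined by three bridges of two atoms each: C2-C4, C1-C9, and the carbonyl carbon with the ring oxygen. The changed group stands on bridgehead C6 in each product.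

Which barrier is the lower is said only for gaps over 1.0 kcal/mol; the barriers are told in electronic energy, all of them at B3LYP-D3(BJ)/def2-SVP; the zero of both barriers is the separated molecules; one set of geometries, from the gas phase, serves both media.

For the trifluoromethyl member the barrier in the gas phase is 17.3 kcal/mol, for the chloro member it is 16.1 kcal/mol: the chloro member has the lower one, by 1.2 kcal/mol.

In a conductor-like polarizable continuum model of toluene one finds a barrier of 18.0 kcal/mol for the trifluoromethyl member and of 16.7 kcal/mol for the chloro member, a gap of 1.3 kcal/mol with the chloro member as the lower.

The change from the gas phase to the conductor-like model of toluene moves the trifluoromethyl member's barrier by +0.7 kcal/mol and the chloro member's by +0.6 kcal/mol; with its sign, as the chloro member's barrier less the trifluoromethyl member's, the gap reads -1.2 kcal/mol and then -1.3 kcal/mol: a move of 0.1 kcal/mol.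

Over 533 counted pairs, made of 315 reactions of this class, barriers move by 0.7 kcal/mol in the median, gaps by 0.2 kcal/mol, each taken without its sign; in eight of ten pairs the gap moves by 0.5 kcal/mol at most; of the 344 pairs whose gap is called in the gas phase, the order is kept in the conductor-like model of toluene by 320, turned round by none and too close to call for 24; this pair is among those counted.

Turning to a further pair of the class, what the gap is in the gas phase serves as the estimate in the conductor-like model of toluene, and 0.5 kcal/mol is what eight of ten keep within; against a gap's 0.2 kcal/mol, a barrier's own median move is 0.7 kcal/mol: twice as much or more; what is counted is how the change of medium carries through a pair, not the error of the continuum model.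

For this pair the gap's move is 0.1 kcal/mol: within the 0.5 kcal/mol of eight in ten; and the order stands: the lower barrier is the chloro member's in the gas phase and in the conductor-like model of toluene.

How often such an estimate holds was counted on some computed cases of the class; for further cases it may hold less often.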